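The partner on the left, `[BH3-:8][NH3+:3]`, carries H8 on boron B8 and H3 on nitrogen N3, and B8 is bonded to N3. The other partner, `C/[CH:9]=[N:7]/c1ccc(OC(F)(F)F)cc1`, has a double bond C9-N7; a methyl group sits on C9, and N7 carries a benzene ring with a trifluoromethoxy group para to N7. As drawn, the whole change runs `[BH3-:8][NH3+:3].C/[CH:9]=[N:7]/c1ccc(OC(F)(F)F)cc1>>[BH2:8][NH2:3].C[CH2:9][NH:7]c1ccc(OC(F)(F)F)cc1`. As drawn, from left to right, this step is a transfer of two hydrogens from an amine borane to an imine. H3-N7 and H8-C9 form, H3-N3 and B8-H8 break, and C9-N7 drops to a single bond.

What should this cost? From the structures one would expect H8 to leave boron as a hydride-like hydrogen and H3 to leave nitrogen as a protic one. Both hydrogens should move together through one cyclic arrangement. The methyl on C9 should make hydride delivery a little harder. The forecaster reasoned that the para trifluoromethoxy group would help the attack on C9. The forecaster judged that breaking the strong B8-H8 and H3-N3 bonds would be the main cost. The joint move should stay below the cost of sequential ionic paths.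

What should the step release? The forecaster reasoned that saturating the carbon-nitrogen double bond would be strongly downhill. Turning the boron-nitrogen partner into its product should be close to thermoneutral. The net step should be clearly exothermic.

How high is the barrier? What follows is electronic energy at ωB97M-V/def2-TZVP on geometries from B3LYP-D3(BJ)/def2-SVP in the gas phase wherever nothing else is named, with each barrier counted from the separated molecules. The calculation arrives at a barrier of 9.7 kcal/mol in electronic energy above the separated molecules at ωB97M-V/def2-TZVP//B3LYP-D3(BJ)/def2-SVP in the gas phase. On that height, the blind forecast of 22.0 kcal/mol for the barrier in electronic energy above the separated molecules at ωB97M-V/def2-TZVP//B3LYP-D3(BJ)/def2-SVP in the gas phase was 12.3 kcal/mol too high.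

From where is that height counted? Two partners can start apart or from the complex they form. Counting from the complex gives a barrier of 19.9 kcal/mol in electronic energy above the complex of the two partners at ωB97M-V/def2-TZVP//B3LYP-D3(BJ)/def2-SVP in the gas phase.

Counted from the complex of the two partners the barrier in electronic energy at B3LYP-D3(BJ)/def2-SVP in the gas phase is 12.7 kcal/mol higher than counted from the separated molecules. The depth of the complex is no sharp number here: in a double-zeta basis close partners borrow each other's basis functions, and that lowers both the complex and the transition state by a few kcal/mol against the separated molecules.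

What does the level do on unchanged geometries? The barrier in electronic energy above the separated molecules in the gas phase, always with the saddle point and the minima on both sides as optimised at B3LYP-D3(BJ)/def2-SVP, comes to 2.4 kcal/mol at B3LYP-D3(BJ)/def2-SVP, 7.0 kcal/mol at B3LYP-D3(BJ)/def2-TZVP, 6.8 kcal/mol at ωB97X-D/6-311+G(d,p), 8.2 kcal/mol at ωB97X-D/def2-TZVP and 9.7 kcal/mol at ωB97M-V/def2-TZVP. Set against B3LYP-D3(BJ)/def2-SVP, B3LYP-D3(BJ)/def2-TZVP//B3LYP-D3(BJ)/def2-SVP raises the barrier, counted from the separated molecules, by 4.6 kcal/mol, both in electronic energy in the gas phase. In the same way, set against B3LYP-D3(BJ)/def2-SVP, ωB97X-D/6-311+G(d,p)//B3LYP-D3(BJ)/def2-SVP raises the barrier, counted from the separated molecules, by 4.3 kcal/mol, both in electronic energy in the gas phase. Likewise, set against B3LYP-D3(BJ)/def2-SVP, ωB97X-D/def2-TZVP//B3LYP-D3(BJ)/def2-SVP raises the barrier, counted from the separated molecules, by 5.7 kcal/mol, both in electronic energy in the gas phase.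

Where does the step lead? The path closes with a reaction energy in electronic energy between the minima at the two ends of the path at ωB97M-V/def2-TZVP//B3LYP-D3(BJ)/def2-SVP in the gas phase that comes to -25.4 kcal/mol. The calculation also has a reaction energy in electronic energy between the minima at the two ends of the path at B3LYP-D3(BJ)/def2-SVP in the gas phase that comes to -25.4 kcal/mol. The two sides show a reaction energy in electronic energy between the separate, relaxed molecules of the two sides at ωB97M-V/def2-TZVP//B3LYP-D3(BJ)/def2-SVP in the gas phase that comes to -29.7 kcal/mol. The blind forecast of -20.0 kcal/mol for the reaction energy in electronic energy between the separate, relaxed molecules of the two sides at ωB97M-V/def2-TZVP//B3LYP-D3(BJ)/def2-SVP in the gas phase was 9.7 kcal/mol too high.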